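Which bonds have to be made and which broken in `C[C:9](=[O:2])[C:7](c1ccncc1)=[C:6]=[O:3].CO[C:8]#[CH:5]>>CO[c:8]1[o:2][c:9](C)[c:7](-c2ccncc2)[c:6](=[O:3])[cH:5]1`?

The step drawn here, read from left to right, is a [4+2] cycloaddition of an alpha-oxoketene with an alkyne to a 4H-pyran-4-one.

Two sigma bonds have to be made: O2-C8 forms and C6-C5 forms. No atom leaves either molecule, and no bond between two atoms is lost outright. Everything else in the drawing is a change of bond order.

What are the two molecules? One is a ketene, with C6 doubly bonded to both O3 and C7. C7 carries a pyridine ring, joined through the ring carbon opposite the ring nitrogen, and an acetyl group. The carbonyl carbon of that acetyl group is C9, its oxygen is O2, and C9 also bears a methyl group. The other molecule is methoxyacetylene: C8 bears the methoxy group, C5 bears a hydrogen, and a triple bond joins the two carbons.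

Which atoms meet? The chain O2, C9, C7, C6 offers its two ends, and the alkyne offers both of its carbons. O2 meets C8, and C6 meets C5.

What becomes of the bonds in between? C9-C7 rises to a double bond. O2-C9 drops to a single bond, and C7-C6 drops to a single bond. The triple bond C8-C5 becomes a double bond.

What is new in the product? A six-membered ring closes through O2, C8, C5, C6, C7 and C9. O2 is now the ring oxygen, C8 bears the methoxy group and O2, C5 bears its hydrogen, and C6 is the ring carbonyl carbon with O3.

The geometries come from B3LYP-D3(BJ)/def2-SVP; the barriers, electronic energies in the gas phase, count from the separated molecules.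

Between M06-2X/def2-TZVP and ωB97M-V/def2-TZVP this step's barrier moves by -0.9 kcal/mol: from 11.5 kcal/mol to 10.6 kcal/mol.

In its class, 47 steps computed alike, the same change comes to -0.8 kcal/mol in the median and to between -1.6 kcal/mol and -0.2 kcal/mol in eight of ten: this step lies inside that span.

A next step of this class computed alike: its barrier at M06-2X/def2-TZVP plus the class's median, give or take 0.8 kcal/mol, is what to expect at ωB97M-V/def2-TZVP: it held in eight of ten or more of these steps.

For this step the sum is 10.7 kcal/mol and the barrier at ωB97M-V/def2-TZVP 10.6 kcal/mol: 0.1 kcal/mol apart, within the allowance.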